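`C[C:1]#[N+:3][O-:2].CC(=O)/[CH:7]=[CH:8]/N(C)C`

Student: If I quote a barrier for this cycloaddition, how far does the number depend on the level of theory I name with it?

Tutor: Begin with the ring of atoms in which the bonds change. At the saddle point the reacting atoms C1, N3, O2, C7 and C8 form a ring of five, with the acetyl carbonyl group s-cis to the C7-C8 double bond. Three of them come from `C[C:1]#[N+:3][O-:2]`, where C1 carries a methyl group and is triply bonded to N3, which holds the oxide oxygen O2. The other two come from `CC(=O)/[CH:7]=[CH:8]/N(C)C`, where C7 sits next to the acetyl group and C8 carries the dimethylamino group. Written out, the step is `C[C:1]#[N+:3][O-:2].CC(=O)/[CH:7]=[CH:8]/N(C)C>>CC(=O)[C@@H:7]1[O:2][N:3]=[C:1](C)[C@H:8]1N(C)C`. Two bonds form: C1-C8 is a new bond between carbon atoms, and O2-C7 is a new bond from oxygen to carbon. Inside the partners, C1-N3 drops to a double bond and C8-C7 drops to a single bond. The product `CC(=O)[C@@H]1ON=C(C)[C@H]1N(C)C` holds a ring of five members as drawn.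

The saddle point and the minima on both sides were optimised at B3LYP-D3(BJ)/def2-SVP, and every other level is a single point on those geometries. What does each of the other levels do to the barrier, and what does it do to the reaction energy?

Before any energy, the convention: what follows is electronic energy at B3LYP-D3(BJ)/def2-SVP in the gas phase wherever nothing else is named, with each barrier counted from the separated molecules.

Take the shifts one level after another. To start, set against B3LYP-D3(BJ)/def2-SVP, M06-2X/def2-TZVP//B3LYP-D3(BJ)/def2-SVP raises the barrier, counted from the separated molecules, by 7.9 kcal/mol, both in electronic energy in the gas phase. For the next level, set against B3LYP-D3(BJ)/def2-SVP, ωB97X-D/6-311+G(d,p)//B3LYP-D3(BJ)/def2-SVP raises the barrier, counted from the separated molecules, by 4.7 kcal/mol, both in electronic energy in the gas phase. With the other basis set, set against B3LYP-D3(BJ)/def2-SVP, ωB97X-D/def2-TZVP//B3LYP-D3(BJ)/def2-SVP raises the barrier, counted from the separated molecules, by 7.0 kcal/mol, both in electronic energy in the gas phase.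

Now the barriers themselves, in the same order of levels: the barrier in electronic energy above the separated molecules in the gas phase, always with the saddle point and the minima on both sides as optimised at B3LYP-D3(BJ)/def2-SVP, comes to 15.0 kcal/mol at B3LYP-D3(BJ)/def2-SVP, 22.9 kcal/mol at M06-2X/def2-TZVP, 19.7 kcal/mol at ωB97X-D/6-311+G(d,p) and 22.0 kcal/mol at ωB97X-D/def2-TZVP.

The reaction energies come in the same sequence. The geometry's own level yields a -28.5 kcal/mol reaction energy in electronic energy between the separate, relaxed molecules of the two sides at B3LYP-D3(BJ)/def2-SVP in the gas phase. The calculation then finds a -32.9 kcal/mol reaction energy in electronic energy between the separate, relaxed molecules of the two sides at M06-2X/def2-TZVP//B3LYP-D3(BJ)/def2-SVP in the gas phase. Next comes a -34.2 kcal/mol reaction energy in electronic energy between the separate, relaxed molecules of the two sides at ωB97X-D/6-311+G(d,p)//B3LYP-D3(BJ)/def2-SVP in the gas phase. The remaining single point has a -31.9 kcal/mol reaction energy in electronic energy between the separate, relaxed molecules of the two sides at ωB97X-D/def2-TZVP//B3LYP-D3(BJ)/def2-SVP in the gas phase.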